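The alkyne `CC(C)(C)[C:9]#[CH:3]` has a tert-butyl group on C9 and a single hydrogen on C3, its end carbon; the sulfenic acid `C[S:7][OH:6]` has a methyl group on S7 and H6 on O6. The reaction as drawn is `CC(C)(C)[C:9]#[CH:3].C[S:7][OH:6]>>CC(C)(C)[C:9](=[CH2:3])[S@:7](C)=[O:6]`. The step drawn here, read from left to right, is a syn addition of a sulfenic acid to an alkyne over five centres, giving the vinyl sulfoxide. H6 passes from O6 to C3: O6-H6 breaks and C3-H6 forms. S7 attaches to C9, and C9-S7 forms. C3-C9, a triple bond as drawn in the alkyne, is a double bond in the product. C3 is now a methylene end with two hydrogens, and C9 bears the sulfur beside the tert-butyl group. In the product O6 is a sulfoxide oxygen, drawn double-bonded to S7, and S7 is drawn as a stereocentre. Nothing was optimised in a solvent model: the gas-phase geometries are kept, and the energy in such a model is computed on them as they are; the level is B3LYP-D3(BJ)/def2-SVP throughout, and the kind of energy is electronic; the zero of every barrier is the separated molecules. From the gas phase to a conductor-like polarizable continuum model of acetonitrile this step's barrier goes from 6.8 kcal/mol to 9.6 kcal/mol; the shift with the change of medium is +2.8 kcal/mol. Taking the 338 counted steps of the class together, a median shift of +3.0 kcal/mol is found, and a span of +2.3 kcal/mol to +3.7 kcal/mol for eight of ten; this step, itself counted, lies within that span. Where a further step of this class comes in, its barrier in the gas phase plus 3.0 kcal/mol stands for the one in the conductor-like model of acetonitrile, plus or minus 0.7 kcal/mol, the farthest that the span runs from its median; no error of a continuum model is in that margin, only the spread of the shift. For the step at hand, 6.8 kcal/mol plus 3.0 kcal/mol gives 9.8 kcal/mol; computed in the conductor-like model of acetonitrile, the barrier is 9.6 kcal/mol, and that leaves 0.2 kcal/mol, inside the margin; had nothing been added, 2.8 kcal/mol would lie between the two.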